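`COc1ccc([CH:1]=[N+:5]=[N-:2])cc1.C[C:9]#[CH:3]>>COc1ccc([C@H:1]2[N:5]=[N:2][C:9](C)=[CH:3]2)cc1`

`COc1ccc([CH:1]=[N+:5]=[N-:2])cc1.Cl[C:9]#[CH:3]>>COc1ccc([C@@H:1]2[N:5]=[N:2][C:9](Cl)=[CH:3]2)cc1`

The two reactions drawn here belong to one class: read from left to right, each is a 1,3-dipolar cycloaddition of a diazo compound to an alkyne.

Same in both: the diazo partner. It is a benzene ring with a methoxy group para to the ring carbon that holds C1. C1 carries one hydrogen and the diazo unit: C1 double-bonded to N5, N5 double-bonded to N2, formal plus on N5, formal minus on N2. The other partner is a terminal alkyne, C3 triple-bonded to C9, with the hydrogen on C3. The bond changes are shared too. Two bonds form: C1-C3 and N2-C9. No bond breaks as drawn. C1-N5 drops to a single bond, and C3-C9 goes from triple to double.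

The one change is the group on C9. The methyl member has propyne as its alkyne, and the chloro member has chloroethyne. C9 gains the bond to N2, so the group sits directly on an atom that gains a bond.

Products: each member gives a five-membered ring of C1, N5, N2, C9 and C3, with a double bond between N5 and N2 and another between C3 and C9. C1 is now the saturated ring carbon, holding its hydrogen and the methoxy-bearing benzene ring. C3 keeps its hydrogen, and C9 keeps the group.

Two barriers that lie 1.0 kcal/mol or less apart count as too close to call; both members' barriers are counted from the separated molecules; both levels are asked on one set of geometries, optimised at B3LYP-D3(BJ)/def2-SVP; the kind of energy and the medium stay the same throughout: electronic energy, in the gas phase.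

For the methyl member the barrier at B3LYP/def2-SVP is 19.5 kcal/mol, for the chloro member it is 18.3 kcal/mol; between the two lies a gap of 1.2 kcal/mol, the chloro member being the lower.

At B3LYP-D3(BJ)/def2-SVP one finds a barrier of 13.5 kcal/mol for the methyl member and of 12.3 kcal/mol for the chloro member; the gap is 1.2 kcal/mol, and the lower barrier is the chloro member's.

From B3LYP/def2-SVP to B3LYP-D3(BJ)/def2-SVP the methyl member's barrier moves by -6.0 kcal/mol and the chloro member's by -6.0 kcal/mol: taken as the chloro member's barrier less the methyl member's, the gap is -1.2 kcal/mol before the change and after, no move to the tenth.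

Taking the counted pairs of the class together, 327 pairs of 313 reactions, the sizes of the moves have these medians: 6.9 kcal/mol for a barrier, 0.7 kcal/mol for a gap; for eight of ten gaps the move is 1.8 kcal/mol or less; of the 238 pairs whose gap is called at B3LYP/def2-SVP, the order is kept at B3LYP-D3(BJ)/def2-SVP by 184, turned round by 11 and too close to call for 43; this pair is among those counted.

As for a further pair of this class, take the gap at B3LYP/def2-SVP as the estimate of the gap at B3LYP-D3(BJ)/def2-SVP, usually to within 1.8 kcal/mol; against a gap's 0.7 kcal/mol, a barrier's own median move is 6.9 kcal/mol: twice as much or more; the 1.8 kcal/mol comes from the spread of the gaps' moves and holds nothing of the error of either level.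

The gap of this pair moves by 0.0 kcal/mol, which lies within the 1.8 kcal/mol of eight in ten; the chloro member has the lower barrier at B3LYP/def2-SVP and at B3LYP-D3(BJ)/def2-SVP alike: the order holds.

How often such an estimate holds was counted on some computed cases of the class; for further cases it may hold less often.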